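Student: What happens to the ethyl group in `C[CH2:7]/[C:3](N)=[N:5]\[C:9](N)=[CH2:1]>>C[CH2:7][CH2:1]/[C:9](N)=[N:5]\[C-:3]=[NH2+]`, and how high is the climb?

The forecaster thought at once of an alkyl group wandering within one molecule. Let me lay out the drawn structures, and then come back to that thought. In the reactant `C[CH2:7]/[C:3](N)=[N:5]\[C:9](N)=[CH2:1]` the methylene carbon C7 of the ethyl group is bonded to C3, which also bears an amino group and is doubly bonded to N5. N5 is singly bonded to C9, and C9 carries a second amino group and the terminal methylene C1. In the product `C[CH2:7][CH2:1]/[C:9](N)=[N:5]\[C-:3]=[NH2+]` C7 sits on C1 and makes a propyl chain with it. C3 is drawn with a negative formal charge next to a positively charged nitrogen. The C7-C3 bond breaks and the C7-C1 bond forms. C9-C1 and C3-N5 drop to single bonds, and C9-N5 and the bond from C3 to its amino nitrogen rise to double bonds.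

Now the reasoning from the structures alone. The forecaster pictured a saturated carbon sliding across the conjugated bridge from C3 to C1. It reasoned that such a carbon has no lone pair and no free p orbital with which to grip both partners. The forecaster argued that C7 would have to bridge the two ends with a single lobe, so both contacts should be strongly stretched at the saddle point. The forming contact was expected to be somewhat shorter than the breaking one. The forecaster thought that trading a strong carbon-carbon bond for a carbene-like centre at C3 would cost a great deal, and it expected the amino groups to soften that cost through their lone pairs. From this it expected a very high barrier. The forecaster reasoned that a costly product would pull the transition state toward itself, so the transition state should be late.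

On to the optimised saddle point, beginning with its geometry. The breaking bond starts from a C7-C3 distance of 1.52 Å at the reactant end of the path, and the new bond ends at a C7-C1 distance of 1.53 Å at the product end of the path. Between these lies the saddle point, where the calculation finds a C7-C1 distance of 2.18 Å at the transition state. For this forming contact, the forecast of 2.15 Å for C7-C1 came out 0.03 Å too short, which counts as a hit. The bond that is being given up shows a C7-C3 distance of 2.25 Å. The forecast of 2.30 Å for C7-C3 came out 0.05 Å too long, which counts as a hit. The structure has a single imaginary frequency of 590i cm-1, and within that mode C7-C1 makes up 70% of the stretching of the two forming and breaking bonds in the imaginary mode.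

How far have the bonds come at this point? A word on the bookkeeping: the charges are IAO charges and the bond orders are of Wiberg's kind, in the IAO basis, at B3LYP-D3(BJ)/def2-SVP. The migrating carbon is attached by a C7-C1 bond order of 0.47 at the transition state and a C7-C3 bond order of 0.40. The bridge shows a C9-C1 bond order of 1.34 and a C9-N5 bond order of 1.34. Counted as progress, C7-C1 has made 46% of its change in bond order, while C7-C3 has made 60% of its change in bond order. Over both, the two forming and breaking bonds have made 53% of their change in bond order on average. On the place of the saddle point along the path, the blind forecast that the transition state would be late does not hold: this is a central transition state. The whole change is a single event: the path runs in one stage.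

That leaves your question about the height. The convention is this: what follows is electronic energy at ωB97M-V/def2-TZVP on geometries from B3LYP-D3(BJ)/def2-SVP in the gas phase wherever nothing else is named, with each barrier counted from the minimum at the reactant end of the path. The product end lies at a 24.1 kcal/mol reaction energy in electronic energy between the minima at the two ends of the path at ωB97M-V/def2-TZVP//B3LYP-D3(BJ)/def2-SVP in the gas phase. The geometry level by itself yields a 78.7 kcal/mol barrier in electronic energy above the minimum at the reactant end of the path at B3LYP-D3(BJ)/def2-SVP in the gas phase. The reference functional puts the saddle point at an 83.8 kcal/mol barrier in electronic energy above the minimum at the reactant end of the path at ωB97M-V/def2-TZVP//B3LYP-D3(BJ)/def2-SVP in the gas phase. Against that figure, the blind forecast of 55.0 kcal/mol for the barrier in electronic energy above the minimum at the reactant end of the path at ωB97M-V/def2-TZVP//B3LYP-D3(BJ)/def2-SVP in the gas phase came out 28.8 kcal/mol too low.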